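In `C[C:4]1=[C:6](c2cccc([N+](=O)[O-])c2)[N:7](C)[C:1](=[O:8])[C:5]1=O>>C[C:4](/[C:6](c1cccc([N+](=O)[O-])c1)=[N:7]/C)=[C:5]=O.[C-:1]#[O+:8]` the bonds to be broken are N7-C1 and C1-C5, and the bonds to be made are extra bonds between atoms already joined. The step drawn here, read from left to right, is a loss of carbon monoxide from a pyrrole-2,3-dione to an imidoylketene.

What is the reactant? `C[C:4]1=[C:6](c2cccc([N+](=O)[O-])c2)[N:7](C)[C:1](=[O:8])[C:5]1=O` is a five-membered ring of N7, C1, C5, C4 and C6. C1 carries the carbonyl oxygen O8, and its ring neighbour C5 carries a second carbonyl oxygen. C4 and C6 are joined by the double bond of the ring. C4 bears a methyl group, C6 bears the meta-nitrophenyl group, and N7 bears a methyl group.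

What leaves the ring? C1 and O8 depart as `[C-:1]#[O+:8]`, drawn with a triple bond between the two atoms, a negative formal charge on C1 and a positive formal charge on O8. C1-O8 is a double bond in the reactant and that triple bond in the product.

What remains of the ring? `C/[N:7]=[C:6](/[C:4](C)=[C:5]=O)c1cccc([N+](=O)[O-])c1` is an open chain. N7-C6 rises to a double bond, which makes N7, with its methyl group, the nitrogen of an imine at C6. C4-C6 drops to a single bond. C5-C4 rises to a double bond, and C4, C5 and the oxygen on C5 make up the ketene unit, with the methyl group and C6 as the two substituents on C4.

Barriers are heights above the reactant at its lowest located minimum; the barriers told here are electronic energies, all at B3LYP-D3(BJ)/def2-SVP; the structures are the gas-phase ones throughout, and a solvent model is laid on them in single-point calculations. From the gas phase to a conductor-like polarizable continuum model of toluene this step's barrier goes from 50.0 kcal/mol to 52.6 kcal/mol, a shift of +2.6 kcal/mol with the change of medium. Looking at all 245 counted steps of this class, a median shift of +2.8 kcal/mol is found, and a span of +2.1 kcal/mol to +3.2 kcal/mol for eight of ten; this step belongs to those counted and lies within that span. Where a further step of this class comes in, add 2.8 kcal/mol to the value in the gas phase, and the result estimates that step's barrier in the conductor-like model of toluene; the margin that goes with the estimate is 0.7 kcal/mol (so far does the span reach from its median); the margin tells how well the one medium's barrier can stand in for the other's, nothing on the continuum model's accuracy. For the step at hand, 50.0 kcal/mol plus 2.8 kcal/mol gives 52.8 kcal/mol; the calculation in the conductor-like model of toluene gives 52.6 kcal/mol; the two lie 0.2 kcal/mol apart, inside the margin; had nothing been added, 2.6 kcal/mol would lie between the two.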